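Two bonds have to break in `C[C:2]1=[C:8](OC(F)(F)F)[CH2:4][C:9](=O)[O:3][CH2:6]1>>C[C:2]([C:8](OC(F)(F)F)=[CH2:4])=[CH2:6].O=[C:9]=[O:3]`: C4-C9 and C6-O3. No bond forms between atoms that stand apart in the reactant. The reactant is a six-membered ring of C2, C8, C4, C9, O3 and C6. C2 carries a methyl group and a double bond to C8, and C8 carries the trifluoromethoxy group. C4 is a methylene group between C8 and the carbonyl carbon C9. O3 is the ring oxygen of the ester, joined to C9 and to the methylene carbon C6, and C6 is joined to C2.

Cutting C4-C9 and C6-O3 divides the ring into two fragments. One holds C9, O3 and the carbonyl oxygen; the other holds the four carbons C4, C8, C2 and C6 with their substituents. The three-atom fragment leaves as carbon dioxide: O3-C9 rises to a double bond, so C9 ends with two double bonds to oxygen. In the four-carbon fragment, C4-C8 rises to a double bond and C2-C6 rises to a double bond, while C8-C2 drops to a single bond. The product is a diene with C4 and C6 as its methylene ends, the methyl group on C2 and the trifluoromethoxy group on C8.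

Every one of the six ring bonds thus changes, and going round the ring, losses and gains alternate. No hydrogen moves: C4 and C6 hold two hydrogens each on both sides of the arrow. No atom bears a formal charge on either side. The drawn structures stop there, and they leave open what the saddle point between them costs.

Energies are electronic, at B3LYP-D3(BJ)/def2-SVP; the barrier is counted from the minimum at the reactant end of the path; each number in a solvent rests on single points at the gas-phase geometries and is set against the gas phase; 0.5 kcal/mol or less counts as about the same. The calculation gives this loss of carbon dioxide a barrier of 39.0 kcal/mol in the gas phase. For acetonitrile, the conductor-like model lowers the barrier by 3.1 kcal/mol; SMD lowers it by 2.1 kcal/mol. For toluene, the conductor-like model lowers the barrier by 1.6 kcal/mol; SMD lowers it by 0.7 kcal/mol. Acetonitrile leaves the barrier 1.5 kcal/mol below where toluene leaves it, both in the conductor-like model. By charge is meant the IAO charge. The labelled atoms are the ring atoms as drawn, C2, C8, C4, C9, O3 and C6, and at them C4-C9 and C6-O3 break, C4-C8, C2-C6 and O3-C9 rise to double bonds, and C8-C2 drops to a single bond. At the transition state the labelled atoms bear 0.36 e more charge, signs aside, than at the reactant end of the path. In every 100 steps computed alike whose labelled atoms bear over 0.10 e more charge, signs aside, at the transition state, acetonitrile in the conductor-like model lowers the barrier in 64, raises it in 16 and leaves it about the same in 20: this step belongs to the 64 with the lower barrier; in SMD acetonitrile lowers this step's barrier.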